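What is drawn has to come first: `N#CC[N:6]=[N+:4]=[N-:1].COc1cccc([C:9]#[C:7]C)c1>>COc1cccc(-[c:9]2[n:1][n:4][n:6](CC#N)[c:7]2C)c1`. N6 carries the cyanomethyl group, and N1 is the terminal nitrogen of the azide. In the alkyne, C9 carries the methoxyphenyl ring and C7 carries a methyl group. Two bonds must form, N6-C7 and N1-C9, so the product has a new ring.

The step drawn here, read from left to right, is a 1,3-dipolar cycloaddition of an azide to an alkyne.

Two things have to be known next: how high the climb is, and how much energy the finished ring releases. The forecaster reasoned that neither partner was strongly activated and that the methyl group on C7 would raise the barrier somewhat. The barrier should sit in the ordinary range for an uncatalysed step of this kind. The forecaster reasoned that turning the triple bond and the azide into a ring with two new sigma bonds would be strongly exothermic. The release should be slightly smaller than for a terminal alkyne because the methyl group on C7 would stand next to the cyanomethyl group on N6.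

Which energy, though, and counted from where? That has to be fixed before any number: unless the sentence names something else, read every energy as electronic energy at ωB97M-V/def2-TZVP on geometries from B3LYP-D3(BJ)/def2-SVP in the gas phase and every barrier as measured from the separated molecules. For the saddle point of this step, the calculation finds a barrier that comes to 20.3 kcal/mol above the separated molecules, in electronic energy at ωB97M-V/def2-TZVP//B3LYP-D3(BJ)/def2-SVP in the gas phase. On the height of the climb, the blind forecast of 25.0 kcal/mol for the barrier in electronic energy above the separated molecules at ωB97M-V/def2-TZVP//B3LYP-D3(BJ)/def2-SVP in the gas phase turned out 4.7 kcal/mol too high.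

Is that bare electronic value the whole answer? Each further kind of energy has to be asked in turn. With zero-point energy included, the step shows a barrier that comes to 21.0 kcal/mol above the separated molecules, in electronic energy with zero-point energy at ωB97M-V/def2-TZVP//B3LYP-D3(BJ)/def2-SVP in the gas phase. Enthalpy brings a barrier that comes to 20.6 kcal/mol above the separated molecules, in enthalpy at ωB97M-V/def2-TZVP//B3LYP-D3(BJ)/def2-SVP in the gas phase. Free energy with harmonic modes brings a barrier that comes to 33.6 kcal/mol above the separated molecules, in free energy (harmonic, 1 atm) at ωB97M-V/def2-TZVP//B3LYP-D3(BJ)/def2-SVP in the gas phase. The treatment of the low modes brings a barrier that comes to 34.7 kcal/mol above the separated molecules, in free energy (low modes after Grimme, 1 atm) at ωB97M-V/def2-TZVP//B3LYP-D3(BJ)/def2-SVP in the gas phase. The standard state of a free energy names the reference at which the molecules are counted, a fixed pressure for a gas or a fixed concentration for dissolved molecules. On the molar standard state, the step shows a barrier that comes to 31.7 kcal/mol above the separated molecules, in free energy (harmonic, 1 M) at ωB97M-V/def2-TZVP//B3LYP-D3(BJ)/def2-SVP in the gas phase. With the low modes treated as before, it shows a barrier that comes to 32.8 kcal/mol above the separated molecules, in free energy (low modes after Grimme, 1 M) at ωB97M-V/def2-TZVP//B3LYP-D3(BJ)/def2-SVP in the gas phase.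

Does the answer depend on the method as well? Keeping the geometries fixed isolates that question: on the geometries optimised at B3LYP-D3(BJ)/def2-SVP, the saddle point's and those of the minima on both sides, the barrier in electronic energy above the separated molecules in the gas phase comes to 14.8 kcal/mol at B3LYP-D3(BJ)/def2-SVP, 20.7 kcal/mol at B3LYP/6-31G(d), 20.5 kcal/mol at M06-2X/6-311+G(d,p), 20.1 kcal/mol at ωB97X-D/6-311+G(d,p) and 20.3 kcal/mol at ωB97M-V/def2-TZVP. Set against the geometry's own level, going from B3LYP-D3(BJ)/def2-SVP to B3LYP/6-31G(d)//B3LYP-D3(BJ)/def2-SVP, in electronic energy in the gas phase, raises the barrier, counted from the separated molecules, by 5.9 kcal/mol. Next, going from B3LYP-D3(BJ)/def2-SVP to M06-2X/6-311+G(d,p)//B3LYP-D3(BJ)/def2-SVP, in electronic energy in the gas phase, raises the barrier, counted from the separated molecules, by 5.7 kcal/mol. Then going from B3LYP-D3(BJ)/def2-SVP to ωB97X-D/6-311+G(d,p)//B3LYP-D3(BJ)/def2-SVP, in electronic energy in the gas phase, raises the barrier, counted from the separated molecules, by 5.3 kcal/mol.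

Where does the step lead? It has a reaction energy that comes to -69.5 kcal/mol between the minima at the two ends of the path, in electronic energy at ωB97M-V/def2-TZVP//B3LYP-D3(BJ)/def2-SVP in the gas phase. It also has a reaction energy that comes to -73.8 kcal/mol between the separate, relaxed molecules of the two sides, in electronic energy at ωB97M-V/def2-TZVP//B3LYP-D3(BJ)/def2-SVP in the gas phase. As for the product side, the blind forecast of -60.0 kcal/mol for the reaction energy in electronic energy between the separate, relaxed molecules of the two sides at ωB97M-V/def2-TZVP//B3LYP-D3(BJ)/def2-SVP in the gas phase turned out 13.8 kcal/mol too high.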